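`C[C@@:2]1(c2ccc(C(F)(F)F)cc2)[CH:5]=[CH:8][CH2:4][S:6]1(=O)=O`

Both molecules are rings of five atoms, four carbons and one sulfur, with two oxygens on S6: `C[C@@:2]1(c2ccc(C(F)(F)F)cc2)[CH:5]=[CH:8][CH2:4][S:6]1(=O)=O` and `CC(C)C[C@@:2]1(C)[CH:5]=[CH:8][CH2:4][S:6]1(=O)=O`. Going round the ring, S6 is bonded to C2 and to C4, C2 to C5, C5 to C8 by a double bond, and C8 to C4. C4 is a methylene end. C2 carries a methyl group in both molecules and one further group: 4-(trifluoromethyl)phenyl in one, isobutyl in the other. That is the one change, and it sits on an atom that loses a bond.

In the step, C2-S6 and C4-S6 break and sulfur dioxide leaves. C2-C5 rises to a double bond, C8-C4 rises to a double bond, and C5-C8 drops to a single bond. The aryl member gives the diene `C=C/C=C(\C)c1ccc(C(F)(F)F)cc1`, the isobutyl member the diene `C=C/C=C(\C)CC(C)C`.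

What should the group on C2 do to the barrier? The forecaster reasoned that the sulfur end and C4 were identical in the two members. The forecaster concluded that any difference had to come from what the group on C2 did to C2-S6 as that bond lengthened. The forecaster pictured C2 on its way to a trigonal carbon in the transition state. The forecaster thought a group able to stabilise the developing unsaturation at C2 would reduce the barrier. The aryl ring should do this by conjugation. The forecaster assumed the trifluoromethyl group would leave that conjugation in place. The isobutyl group was thought to offer a much weaker stabilisation. The forecaster expected the 4-(trifluoromethyl)phenyl member to have the lower barrier, and it guessed a figure for the gap.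

Energies are given in electronic energy at ωB97M-V/def2-TZVP//B3LYP-D3(BJ)/def2-SVP in the gas phase, unless something else is named, and a barrier is counted from the reactant at its lowest located minimum. The blind forecast that the 4-(trifluoromethyl)phenyl member would have the lower barrier holds: the barrier in electronic energy above the reactant at its lowest located minimum at ωB97M-V/def2-TZVP//B3LYP-D3(BJ)/def2-SVP in the gas phase for the 4-(trifluoromethyl)phenyl member, 32.5 kcal/mol, is lower than that for the isobutyl member, 36.0 kcal/mol. Concerning the size of the gap, the blind forecast of 3.0 kcal/mol for the gap by which the 4-(trifluoromethyl)phenyl member would lie below the other, both barriers taken in electronic energy above the reactant at its lowest located minimum at ωB97M-V/def2-TZVP//B3LYP-D3(BJ)/def2-SVP in the gas phase, came out 0.5 kcal/mol too small, which counts as a hit. In the calculation, the barrier in electronic energy above the reactant at its lowest located minimum at ωB97M-V/def2-TZVP//B3LYP-D3(BJ)/def2-SVP in the gas phase of the 4-(trifluoromethyl)phenyl member lies 3.5 kcal/mol below that of the isobutyl member.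

What do the two transition states look like? By bond order is meant the Wiberg bond order in the IAO basis, by charge the IAO charge, at B3LYP-D3(BJ)/def2-SVP. Start at the atom that carries the change: how far has C2-S6 come? The two members are about the same in the share of its change in bond order that C2-S6 has made, the charge on C4 and the charge on S6, all at the transition state.

And the other carbon-sulfur bond, C4-S6? The share of its change in bond order that C4-S6 has made at the transition state of the 4-(trifluoromethyl)phenyl member, 52%, is larger than that at the transition state of the isobutyl member, 45%. Within the isobutyl member, C2-S6 is further along than C4-S6 at the transition state of the isobutyl member.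

What charge sits on C2, the atom that bears the group? The charge on C2 at the transition state of the 4-(trifluoromethyl)phenyl member, 0.00 e, is more negative than that at the transition state of the isobutyl member, 0.04 e.

Where on the path do the two saddle points stand? The transition state is central in both members.

And where does the step end? The reaction energy in electronic energy between the separate, relaxed molecules of the two sides at ωB97M-V/def2-TZVP//B3LYP-D3(BJ)/def2-SVP in the gas phase for the isobutyl member, 15.9 kcal/mol, is higher than that for the 4-(trifluoromethyl)phenyl member, 13.9 kcal/mol.

For the level that supplied the geometries, the barrier in electronic energy above the reactant at its lowest located minimum at B3LYP-D3(BJ)/def2-SVP in the gas phase for the isobutyl member, 22.5 kcal/mol, is higher than that for the 4-(trifluoromethyl)phenyl member, 18.0 kcal/mol.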